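`C[C:3](=[NH2+])[N:4]([C-:7](C)O)[CH3:2]`

The forecaster thought first of a methyl shift: the methyl carbon C2 would hop from N4 to the neighbouring carbon C3. For my own orientation, the reactant is `C[C:3](=[NH2+])[N:4]([C-:7](C)O)[CH3:2]` and the product is `C[C:3](N)(/[N:4]=[C:7](/C)O)[CH3:2]`. As drawn, the reactant carries a formal plus on the terminal nitrogen attached to C3 and a formal minus on C7. C7 is bonded to N4 and bears a hydroxyl group and a methyl group. The product as drawn has no formal charges. C3-C2 forms, C2-N4 breaks, C7-N4 rises to a double bond, and the bond from C3 to the terminal nitrogen drops to a single bond.

The forecaster reasoned that the opposite charges sit close enough to make the reactant high in energy. It reasoned that the lone pair on C7 would push toward N4 while the methyl leaves N4 and lands on C3. The step should therefore release a lot of energy, in the forecaster's view. The forecaster pictured a three-centre arrangement in which C2 would bridge N4 and C3. The forecaster argued that the pair on C7 should already be lined up with the breaking bond. It expected the saddle point to come early, with the bond to N4 expected to be only moderately stretched and the new bond to C3 expected to be still rather long. On the energy side, the forecaster judged that methyl shifts toward a cationic centre should be easy. The forecaster thought that losing some of the charge separation along the way would cut the cost further. Against that, it reasoned that the methyl would still have to be pulled off nitrogen and that the delocalisation over the two nitrogens would be partly given up. The barrier was expected to be neither negligible nor high.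

Now the computed saddle point, geometry before energy. The path has a single stage, and the transition state carries a single imaginary frequency of 751i cm-1. The forming bond starts the list: the optimised structure has C3-C2 measuring 2.10 Å at the transition state, against C3-C2 measuring 1.54 Å at the product end of the path. The blind forecast of 2.10 Å for C3-C2 at the transition state came out exactly right, which counts as a hit. For the breaking bond the path begins with C2-N4 measuring 1.47 Å at the reactant end of the path, and at the top it shows C2-N4 measuring 1.82 Å at the transition state. On that length, the forecast of 1.85 Å for C2-N4 came out 0.03 Å too long, which counts as a hit.

Next question: how far has the bonding changed at that geometry? A note on definitions for later: the bond orders are of Wiberg's kind, in the IAO basis and the charges are IAO charges, at B3LYP-D3(BJ)/def2-SVP. The analysis assigns a C3-C2 bond order of 0.41 at the transition state and a C2-N4 bond order of 0.52. One bond that only changes its order shows a C7-N4 bond order of 1.54. In terms of progress, C3-C2 has covered 41% of the way to its product bond order, and C2-N4 has covered 47% of the way to its product bond order. Averaged, the two forming and breaking bonds have made 44% of their change in bond order on average, with a synchronicity of 0.94 at the transition state. Where that puts the saddle point on the path: the blind forecast that the transition state would be early does not hold: the saddle point is central.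

Charges, each beside its reactant value. N4 goes from -0.06 e on N4 at the reactant end of the path to -0.23 e on N4 at the transition state. C3 goes from -0.17 e on C3 at the reactant end of the path to 0.04 e on C3 at the transition state.

Energies come at the end. Convention to remember: unless something else is named, an energy here is an electronic energy at ωB97M-V/def2-TZVP on geometries from B3LYP-D3(BJ)/def2-SVP in the gas phase, and a barrier is counted from the minimum at the reactant end of the path. Across the whole step there is a -61.3 kcal/mol reaction energy in electronic energy between the minima at the two ends of the path at ωB97M-V/def2-TZVP//B3LYP-D3(BJ)/def2-SVP in the gas phase. The climb to the saddle point comes out as a barrier of 45.9 kcal/mol in electronic energy above the minimum at the reactant end of the path at ωB97M-V/def2-TZVP//B3LYP-D3(BJ)/def2-SVP in the gas phase. The blind forecast of 16.0 kcal/mol for the barrier in electronic energy above the minimum at the reactant end of the path at ωB97M-V/def2-TZVP//B3LYP-D3(BJ)/def2-SVP in the gas phase came out 29.9 kcal/mol too low.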